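In `COC(=O)C[N+:2](=[CH2:6])[O-:9]` the nitrogen N2 carries a formal positive charge and three neighbours: the methylene end C6, joined by a double bond; the oxygen O9, with a formal negative charge; and a methylene group that leads to an ester group. In `COC(=O)[C:4]#[N:1]` the carbon C4 bears an ester group and is triply bonded to N1. The two molecules join to `COC(=O)C[N:2]1[CH2:6][N:1]=[C:4](C(=O)OC)[O:9]1`, a neutral five-membered ring with the atom sequence N2, C6, N1, C4, O9. The step drawn here, read from left to right, is a 1,3-dipolar cycloaddition of a nitrone to a cyano group. Two bonds form, C6-N1 and O9-C4. C6-N2 drops to a single bond, and N1-C4 drops to a double bond. Both ester groups stay where they stand in the drawn reactants. At the saddle point the reacting atoms form a ring of five atoms.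

The saddle point and the minima on both sides were optimised at B3LYP-D3(BJ)/def2-SVP; each other level is a single point on those geometries. How high is the barrier of this step, and how far does the number differ from level to level? Here the level is B3LYP-D3(BJ)/def2-SVP in the gas phase, energies are told in electronic energy and a barrier is measured from the separated molecules, save where something else is named.

The shifts come before the barriers. One level keeps the functional's name and takes another basis set. From B3LYP-D3(BJ)/def2-SVP to B3LYP-D3(BJ)/6-31G(d)//B3LYP-D3(BJ)/def2-SVP the barrier, counted from the separated molecules, moves by 0.9 kcal/mol: the two values count as about the same; both barriers are in electronic energy in the gas phase. Two further levels each take another functional and another basis set. From B3LYP-D3(BJ)/def2-SVP to M06-2X/6-311+G(d,p)//B3LYP-D3(BJ)/def2-SVP the barrier, counted from the separated molecules, rises by 3.7 kcal/mol; both barriers are in electronic energy in the gas phase. From B3LYP-D3(BJ)/def2-SVP to PBE0-D3(BJ)/def2-TZVP//B3LYP-D3(BJ)/def2-SVP the barrier, counted from the separated molecules, rises by 2.7 kcal/mol; both barriers are in electronic energy in the gas phase.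

Now the barriers themselves, in the same order, with the geometry's own level at the head. The step carries a barrier of 2.2 kcal/mol at B3LYP-D3(BJ)/def2-SVP in the gas phase, in electronic energy, above the separated molecules. The second level assigns the step a barrier of 1.3 kcal/mol at B3LYP-D3(BJ)/6-31G(d)//B3LYP-D3(BJ)/def2-SVP in the gas phase, in electronic energy, above the separated molecules, and the same saddle point has a barrier of 12.8 kcal/mol at B3LYP-D3(BJ)/6-31G(d)//B3LYP-D3(BJ)/def2-SVP in the gas phase, in electronic energy, above the complex of the two partners. The depth of the complex is no sharp number here: in a double-zeta basis close partners borrow each other's basis functions, and that lowers both the complex and the transition state by a few kcal/mol against the separated molecules. Two levels remain, each with its own functional and basis set. The third level assigns the step a barrier of 5.9 kcal/mol at M06-2X/6-311+G(d,p)//B3LYP-D3(BJ)/def2-SVP in the gas phase, in electronic energy, above the separated molecules. The fourth assigns it a barrier of 4.9 kcal/mol at PBE0-D3(BJ)/def2-TZVP//B3LYP-D3(BJ)/def2-SVP in the gas phase, in electronic energy, above the separated molecules.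

What separates the ring from the two starting molecules? The four levels come again in the same order. The geometry's own level assigns the step a reaction energy of -32.7 kcal/mol at B3LYP-D3(BJ)/def2-SVP in the gas phase, in electronic energy, between the separate, relaxed molecules of the two sides. Next stands a reaction energy of -34.3 kcal/mol at B3LYP-D3(BJ)/6-31G(d)//B3LYP-D3(BJ)/def2-SVP in the gas phase, in electronic energy, between the separate, relaxed molecules of the two sides. The third level has a reaction energy of -33.2 kcal/mol at M06-2X/6-311+G(d,p)//B3LYP-D3(BJ)/def2-SVP in the gas phase, in electronic energy, between the separate, relaxed molecules of the two sides. The fourth has a reaction energy of -34.0 kcal/mol at PBE0-D3(BJ)/def2-TZVP//B3LYP-D3(BJ)/def2-SVP in the gas phase, in electronic energy, between the separate, relaxed molecules of the two sides.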